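Reading the reactant `C[CH:8](C)[CH2:5][NH:7][CH2:9]N` along its chain: C8 carries two methyl groups and one hydrogen, and it is joined to the methylene carbon C5. C5 sits on the nitrogen N7, which carries one hydrogen. On the other side of N7 stands C9, a carbon with an amino group and two hydrogens, one of them H9. The chain of reacting heavy atoms runs C8, C5, N7, C9.

The step as drawn: `C[CH:8](C)[CH2:5][NH:7][CH2:9]N>>N/[CH:9]=[NH+:7]\[CH2-:5].C[CH2:8]C`.

Bookkeeping from the drawing: C8-H9 forms, C8-C5 breaks, C9-H9 breaks, and C9-N7 rises to a double bond. One fragment is propane, `C[CH2:8]C`, holding the two methyl groups, C8 and H9. The other fragment, `[CH2-:5]/[NH+:7]=[CH:9]\N`, keeps the amino group on C9 and has a formal plus on N7 and a formal minus on C5.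

The structures of the saddle point and of the minima on both sides were optimised at B3LYP-D3(BJ)/def2-SVP. M06-2X/def2-TZVP and ωB97M-V/def2-TZVP enter as single points on those structures. What does each of these two levels do to this one barrier, and what number stands at each? For these notes, energies are given in electronic energy at B3LYP-D3(BJ)/def2-SVP in the gas phase, unless something else is named, and a barrier is counted from the minimum at the reactant end of the path.

For the first single-point level, going from B3LYP-D3(BJ)/def2-SVP to M06-2X/def2-TZVP//B3LYP-D3(BJ)/def2-SVP, in electronic energy in the gas phase, raises the barrier, counted from the minimum at the reactant end of the path, by 7.7 kcal/mol. For the second, going from B3LYP-D3(BJ)/def2-SVP to ωB97M-V/def2-TZVP//B3LYP-D3(BJ)/def2-SVP, in electronic energy in the gas phase, raises the barrier, counted from the minimum at the reactant end of the path, by 8.2 kcal/mol.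

Now the barriers themselves. Keeping the structures of the saddle point and of the minima on both sides as B3LYP-D3(BJ)/def2-SVP gave them, the barrier in electronic energy above the minimum at the reactant end of the path in the gas phase is 77.5 kcal/mol at B3LYP-D3(BJ)/def2-SVP, 85.3 kcal/mol at M06-2X/def2-TZVP and 85.7 kcal/mol at ωB97M-V/def2-TZVP.

The other end of the path gets the same treatment. What does each level make of the energy between the reactant and the two fragments? The step comes with a reaction energy of 39.8 kcal/mol in electronic energy between the minima at the two ends of the path at B3LYP-D3(BJ)/def2-SVP in the gas phase. The single points give a reaction energy of 43.7 kcal/mol in electronic energy between the minima at the two ends of the path at M06-2X/def2-TZVP//B3LYP-D3(BJ)/def2-SVP in the gas phase and a reaction energy of 45.5 kcal/mol in electronic energy between the minima at the two ends of the path at ωB97M-V/def2-TZVP//B3LYP-D3(BJ)/def2-SVP in the gas phase.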